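`[H]/[N:3]=[C:8](C)/[C:9](C)=[CH:1]/O.C[CH3:5]`

A hydroxyl group and a hydrogen sit on C1, a methyl group sits on each of C8 and C9, and a hydrogen sits on N3 in the reaction `[H]/[N:3]=[C:8](C)/[C:9](C)=[CH:1]/O.C[CH3:5]>>C/[C:8]([NH2:3])=[C:9](\C)[CH:1](O)[CH2:5]C`. The class of this step gathers steps that start from two molecules, drawn from a public data set and recomputed at one level, in each of which, as here, a carbon-carbon bond forms, a hydrogen-nitrogen bond forms, a carbon-hydrogen bond breaks, a carbon-carbon single bond becomes a double bond, a carbon-carbon double bond becomes a single bond and a carbon-nitrogen double bond becomes a single bond. The sorting looks at the changing bonds and at which of them share an atom, at nothing beyond in the molecules; the members hold up to 9 non-hydrogen atoms. One molecule, `[H]/[N:3]=[C:8](C)/[C:9](C)=[CH:1]/O`, contains an open chain of four non-hydrogen atoms, N3, C8, C9 and C1, with C8-N3 and C1-C9 drawn as double bonds and C9-C8 drawn as a single bond between them. N3 and C1 are the two ends of this chain. The other molecule is ethane, `C[CH3:5]`, in which C5 bears H5, a methyl group and two further hydrogens. C5 and H5 are neighbours, so ethane adds across the two ends of the chain. Two bonds form and one breaks: C1-C5 and N3-H5 form, and C5-H5 breaks. Within the chain, C8-N3 drops to a single bond, C1-C9 drops to a single bond, and C9-C8 rises to a double bond. At the saddle point the reacting atoms C1, C9, C8, N3, H5 and C5 form a ring of six atoms. The product, `C[CH2:5][CH:1](O)/[C:9](C)=[C:8](/C)[NH2:3]`, holds every atom of both molecules: C1 bears an ethyl group beside its hydroxyl group and hydrogen, N3 is the nitrogen of an amino group on C8, and C9-C8 is the new double bond. Measured from the separated molecules, the two barriers share one level, B3LYP-D3(BJ)/def2-SVP, which also gave geometries and harmonic frequencies; each gas counts as ideal, 1 atm, 298.15 K; in this class two molecules meet at the saddle point. Zero-point energy, thermal enthalpy and entropy all change on the way up; the first two changes, and minus the temperature times the third, make the electronic barrier a free energy of activation. A correction of +9.5 kcal/mol leads from this step's barrier of 40.6 kcal/mol in electronic energy to 50.1 kcal/mol in free energy. The entropy term alone comes to +11.7 kcal/mol: at the saddle point two molecules move as one unit, and free motion has turned into vibration. 48 of this class's steps give a median correction of +10.1 kcal/mol; their middle four fifths span +8.0 kcal/mol to +11.2 kcal/mol; the step told here lies inside that range. To estimate a further step of this class, add 10.1 kcal/mol to its electronic barrier and expect to be within 2.1 kcal/mol, as for at least four in five counted steps. 40.6 kcal/mol plus 10.1 kcal/mol makes 50.7 kcal/mol; computed: 50.1 kcal/mol; the gap, 0.6 kcal/mol, lies inside the margin. This step's electronic barrier is better taken from ωB97M-V/def2-TZVP, which on the same geometries gives 48.0 kcal/mol.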